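`COC(=O)OC(C)(C)[C:8]#[CH:1].C[S:6][OH:4]`

The bonds to make are C8-H4 and C1-S6, and the bond to break is O4-H4, in the reaction `COC(=O)OC(C)(C)[C:8]#[CH:1].C[S:6][OH:4]>>COC(=O)OC(C)(C)/[CH:8]=[CH:1]/[S@:6](C)=[O:4]`. The step drawn here, read from left to right, is a syn addition of a sulfenic acid to an alkyne over five centres, giving the vinyl sulfoxide. The alkyne `[CH:1]#[C:8]C(C)(C)OC(=O)OC` is a terminal one: C1 is the end carbon and carries one hydrogen, and C8 is the inner carbon, joined to a fully substituted carbon. That carbon bears two methyl groups and the oxygen of a methyl carbonate group. In the sulfenic acid `C[S:6][OH:4]`, S6 carries a methyl group and O4, and O4 carries H4. In the step, H4 passes from O4 to C8, and in the same step S6 bonds to C1. In the product `COC(=O)OC(C)(C)/[CH:8]=[CH:1]/[S@:6](C)=[O:4]`, C8-C1 is drawn as a double bond, where the alkyne has a triple bond, and S6-O4 as a double bond, where the sulfenic acid has a single bond. C8 now bears the former H4, C1 bears S6, and O4 is the sulfoxide oxygen on S6, which is drawn as a stereocentre. As drawn, H4 and S6 stand on the same side of the C8-C1 double bond, and the fully substituted carbon and S6 stand on opposite sides. Both barriers are electronic energies in the gas phase, counted from the separated molecules, on geometries from B3LYP-D3(BJ)/def2-SVP. This step's barrier reads 11.1 kcal/mol at B3LYP/def2-SVP and 3.8 kcal/mol at B3LYP-D3(BJ)/def2-SVP, a move by -7.3 kcal/mol. The median move among 338 steps of its class computed alike is -6.4 kcal/mol; eight of ten are found in the span from -9.1 kcal/mol to -5.1 kcal/mol: this step lies inside that span. What to allow for on a next step of this class computed alike: 2.7 kcal/mol around the barrier at B3LYP/def2-SVP with the class's median added, as in eight of ten or more of these steps. Before anything is added, this step's two barriers stand 7.3 kcal/mol apart; the class's median added gives a sum of 4.7 kcal/mol, 0.9 kcal/mol away: within the allowance. This step is one of the 338 steps counted.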